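`c1ccc([CH:6]=[N+:3]=[N-:5])cc1.CS[C:7]#[C:2]C>>CS[C:7]1=[C:2](C)[N:5]=[N:3][C@@H:6]1c1ccccc1`

`CN(C)C(=O)[CH:6]=[N+:3]=[N-:5].CS[C:7]#[C:2]C>>CS[C:7]1=[C:2](C)[N:5]=[N:3][C@H:6]1C(=O)N(C)C`

Read from left to right, both reactions drawn here are of one class: each is a 1,3-dipolar cycloaddition of a diazo compound to an alkyne.

A single group differs between the two drawings: on C6 the phenyl member carries a phenyl ring, and the dimethylcarbamoyl member carries a dimethylcarbamoyl group, an amide carbonyl bound to C6 through its carbon, with two methyl groups on its nitrogen. The group stands directly on an atom that gains a bond in the reaction. C6 also carries one hydrogen. In each member the diazo compound is a chain of C6, N3 and N5, with a formal positive charge on N3 and a formal negative charge on N5. The partner is the same alkyne in both members: a methyl sulfide whose sulfur stands on C7, with a triple bond from C7 to C2 and a methyl group on C2. Two bonds form, C6-C7 and N5-C2, and these close a ring through C6, N3, N5, C2 and C7. No bond breaks in the drawing; C6-N3 drops to a single bond, and C7-C2 is a double bond in the product. Each product is a five-membered ring with a nitrogen-nitrogen double bond between N3 and N5 and a carbon-carbon double bond between C2 and C7; C6, the one ring atom with four single bonds, bears its hydrogen and the varied group.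

Every barrier below is an electronic energy in the gas phase; both levels use one set of geometries, optimised at B3LYP-D3(BJ)/def2-SVP; which barrier is the lower is said only for gaps over 1.0 kcal/mol; the two barriers have the same kind of zero: the separated molecules.

At B3LYP/def2-SVP the barrier is 21.2 kcal/mol for the phenyl member and 24.1 kcal/mol for the dimethylcarbamoyl member: the phenyl member has the lower barrier, by 2.9 kcal/mol.

At B3LYP-D3(BJ)/def2-SVP the calculation gives 12.1 kcal/mol for the phenyl member and 14.4 kcal/mol for the dimethylcarbamoyl member: the phenyl member has the lower barrier, by 2.3 kcal/mol.

From B3LYP/def2-SVP to B3LYP-D3(BJ)/def2-SVP the phenyl member's barrier moves by -9.1 kcal/mol and the dimethylcarbamoyl member's by -9.7 kcal/mol: the gap (the dimethylcarbamoyl member's barrier less the phenyl member's) goes from +2.9 kcal/mol to +2.3 kcal/mol and so moves by 0.6 kcal/mol.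

For the 327 pairs counted in this class, which 313 reactions make up, a single barrier moves by a median of 6.9 kcal/mol, the gap of a pair by a median of 0.7 kcal/mol, signs left aside; eight of ten gaps stay within 1.8 kcal/mol; where the gap is called at B3LYP/def2-SVP, in 238 pairs, the order holds at B3LYP-D3(BJ)/def2-SVP in 184, turns in 11 and is too close to call in 43; the count takes in this pair too.

If a further pair of this class is in question, the gap at B3LYP/def2-SVP stands for the gap at B3LYP-D3(BJ)/def2-SVP, give or take 1.8 kcal/mol in eight cases of ten; against a gap's 0.7 kcal/mol, a barrier's own median move is 6.9 kcal/mol: twice as much or more; these numbers are on the change of level alone, not on how true either level is.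

For this pair the gap's move is 0.6 kcal/mol: within the 1.8 kcal/mol that covers eight cases of ten; the phenyl member has the lower barrier at B3LYP/def2-SVP and at B3LYP-D3(BJ)/def2-SVP alike: the order holds.

How often such an estimate holds was counted on some computed cases of the class; for further cases it may hold less often.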